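A: On seeing the structures the forecaster thought of the two saturated carbons in the ring, each beside the nitrogen.

B: What exactly is drawn?

A: Here is the step: `CC(=O)N1[CH2:4][CH:5]=[C:2](C(=O)N(C)C)[CH2:1]1>>CC(=O)n1[cH:4][cH:5][c:2](C(=O)N(C)C)[cH:1]1.[H][H]`.

B: Name it.

A: As drawn, from left to right, this step is a loss of dihydrogen from a five-membered ring (a 1,4-elimination across the ring).

B: Read the left side for me, atom by atom.

A: The ring holds five atoms: the nitrogen, C1, C2, C5 and C4. An acetyl group stands on the nitrogen, and the dimethylamide group stands on C2. C5 and C2 share the double bond of the ring. C1 carries H1 and C4 carries H4.

B: Which bonds must change?

A: H4-C4 and C1-H1 break, and H4-H1 forms. The two hydrogens leave as one molecule. In the ring, C4-C5 and C2-C1 gain double-bond character, and C5-C2 drops to a single bond.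

B: What did the forecaster make of the height of this step?

A: The forecaster reasoned that two strong carbon-hydrogen bonds would break largely in advance of the new bond between the hydrogens. It thought the stabilization of the new ring would pay back only late.

B: And the substituents?

A: The forecaster argued that this ring should bring a smaller driving force than a ring of carbons alone would, a premise that holds if that ring becomes benzene but is wrong for the direct analogue, cyclopentene, which gains no aromaticity. It reasoned that the acetyl group would draw off the nitrogen lone pair that the new ring would want to use, and that less stabilization would reach the transition state. The dimethylamide group was thought to give small help and to act mostly as a spectator.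

B: Did that end in a figure?

A: It guessed a single figure for the barrier, above the one it would give the all-carbon case.

B: And the shape of the transition state?

A: The forecaster pictured the two moving hydrogens roughly midway, and it guessed one length each for H4-C4 and H4-H1. The forecaster concluded that breaking and forming would both be advanced with neither complete, and that the transition state would be central.

B: Now the calculation. How high is the step?

A: What follows is electronic energy at ωB97M-V/def2-TZVP on geometries from B3LYP-D3(BJ)/def2-SVP in the gas phase, with each barrier counted from the reactant at its lowest located minimum, wherever nothing else is named. The barrier in electronic energy above the reactant at its lowest located minimum in the gas phase, always with the saddle point and the minima on both sides as optimised at B3LYP-D3(BJ)/def2-SVP, comes to 56.9 kcal/mol at B3LYP-D3(BJ)/def2-SVP, 62.0 kcal/mol at M06-2X/6-31G(d), 56.5 kcal/mol at PBE0-D3(BJ)/def2-SVP, 56.6 kcal/mol at PBE0-D3(BJ)/def2-TZVP and 59.5 kcal/mol at ωB97M-V/def2-TZVP. The blind forecast of 48.0 kcal/mol for the barrier in electronic energy above the reactant at its lowest located minimum at ωB97M-V/def2-TZVP//B3LYP-D3(BJ)/def2-SVP in the gas phase came out 11.5 kcal/mol too low.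

B: And the balance between the two sides?

A: That balance is a 16.4 kcal/mol reaction energy at ωB97M-V/def2-TZVP//B3LYP-D3(BJ)/def2-SVP in the gas phase, in electronic energy, between the separate, relaxed molecules of the two sides.

B: Does a continuum around the molecule move the barrier?

A: Two cases will do. At B3LYP-D3(BJ)/def2-SVP, in electronic energy, a conductor-like polarizable continuum model of acetonitrile in place of the gas phase raises the barrier, counted from the reactant at its lowest located minimum, by 1.1 kcal/mol. At B3LYP-D3(BJ)/def2-SVP, in electronic energy, a conductor-like polarizable continuum model of toluene in place of the gas phase moves the barrier, counted from the reactant at its lowest located minimum, by 0.6 kcal/mol: the two values count as about the same.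

B: To the geometry. Take the bond that C4 gives up.

A: The optimised structures have H4-C4 measuring 1.11 Å at the reactant end of the path and then H4-C4 measuring 1.52 Å at the transition state. The forecast of 1.50 Å for H4-C4 came out 0.02 Å too short, which counts as a hit.

B: The new bond?

A: In the computed path, H4-H1 measuring 0.76 Å at the product end of the path stands against H4-H1 measuring 1.08 Å at the transition state. The forecast of 1.00 Å for H4-H1 came out 0.08 Å too short, which counts as a hit.

B: And the other carbon?

A: For that side the calculation holds C1-H1 measuring 1.10 Å at the reactant end of the path and then C1-H1 measuring 1.49 Å at the transition state.

B: Do the moving hydrogens carry charge along?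

A: Bond orders are Wiberg bond orders in the IAO basis and charges are IAO charges, at B3LYP-D3(BJ)/def2-SVP. For the hydrogen on C4 there is a charge of 0.14 e on H4 at the reactant end of the path, then a charge of 0.00 e on H4 at the transition state. For the hydrogen on C1 there is a charge of 0.15 e on H1 at the reactant end of the path, then a charge of 0.01 e on H1 at the transition state. The carbon C4 has a charge of -0.13 e on C4 at the reactant end of the path, then a charge of -0.08 e on C4 at the transition state. Its partner C1 has a charge of -0.14 e on C1 at the reactant end of the path, then a charge of -0.07 e on C1 at the transition state.

B: What of the bonds inside the ring?

A: The ring shows a bond order of 1.25 for C4-C5, a bond order of 1.20 for C2-C1 and a bond order of 1.56 for C5-C2.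

B: And the three bonds the step is drawn around?

A: They stand at a bond order of 0.41 for H4-H1, a bond order of 0.46 for H4-C4 and a bond order of 0.48 for C1-H1. The bond order of H4-C4 at the transition state, 0.46, and that of C1-H1, 0.48, are about the same. Along the path H4-C4 and C1-H1 change together, and at the transition state, H4-C4 and C1-H1 are about equally far along. Along the path the bonds change in one stage.

B: How far has each one come?

A: Bond by bond, H4-H1 has made 42% of its change in bond order at the transition state; H4-C4 has made 50% of its change in bond order; C1-H1 has made 48% of its change in bond order. On average the three forming and breaking bonds stand at 47% of their change in bond order. The blind forecast that the transition state would be central holds: the saddle point is central.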